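`COC[CH2:6][CH2:8][S@:2](C)=[O:1]>>COC[CH:6]=[CH2:8].C[S:2][OH:1]`

`C[S@@:2](=[O:1])[CH2:8][CH2:6]C=O>>C[S:2][OH:1].O=C[CH:6]=[CH2:8]`

Taken from left to right as drawn, the one reaction is a sulfoxide syn elimination and so is the other.

In both the methoxymethyl member and the formyl member, the left-hand side is one molecule, a sulfoxide in which S2 carries a methyl group and O1 and is joined through C8 to C6. The right-hand side of each is two molecules: an alkene built on C6 and C8, and a small sulfur compound in which S2 is bonded to a methyl group and to O1, and O1 bears the former H6. The H6-O1 bond is new on that side. The H6-C6 and C8-S2 bonds are gone, S2-O1 drops to a single bond, and C6-C8 rises to a double bond. The changed group is the substituent on C6: a methoxymethyl group in the one member, a formyl group in the other. On each side it stands directly on an atom whose bonds change: at the left on the carbon that bears H6, at the right on an alkene carbon.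

The structures of reactants and products were optimised once, at B3LYP-D3(BJ)/def2-SVP, and both levels use them; neither the kind of energy nor the medium changes: each number is an electronic reaction energy in the gas phase; two reaction energies within 1.0 kcal/mol of each other are too close to call; otherwise the more negative one is named as the lower; both reaction energies are defined alike: the difference between the separate, relaxed molecules of the two sides, with the left-hand side subtracted.

The methoxymethyl member has a reaction energy of 14.0 kcal/mol at B3LYP-D3(BJ)/def2-SVP, the formyl member one of 11.4 kcal/mol, so that the formyl member lies 2.6 kcal/mol lower.

The methoxymethyl member's reaction energy at ωB97M-V/def2-TZVP amounts to 21.0 kcal/mol, the formyl member's to 17.4 kcal/mol; the formyl member's reaction energy is the lower of the two, by 3.6 kcal/mol.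

The difference, the formyl member's reaction energy less the methoxymethyl member's, is itself a reaction energy: that of a formal exchange, the formyl member's reaction run forwards and the methoxymethyl member's run backwards.

Between B3LYP-D3(BJ)/def2-SVP and ωB97M-V/def2-TZVP the shifts in reaction energy are +7.0 kcal/mol for the methoxymethyl member, +6.0 kcal/mol for the formyl member; the difference was -2.6 kcal/mol and becomes -3.6 kcal/mol: a change of 1.0 kcal/mol.

For this class the count runs over 72 pairs, which draw on 66 reactions: this change of level shifts a reaction energy by 6.3 kcal/mol and the difference within a pair by 1.0 kcal/mol, median sizes; in eight pairs out of ten the difference changes by at most 1.6 kcal/mol; 47 pairs can be ranked at B3LYP-D3(BJ)/def2-SVP, and at ωB97M-V/def2-TZVP the ranking is unchanged in 38, reversed in none and lost, as too close, in 9; that count includes this pair.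

If a further pair from the class is to be judged, the difference at B3LYP-D3(BJ)/def2-SVP serves as the estimate at ωB97M-V/def2-TZVP, to within 1.6 kcal/mol eight times out of ten; of the 47 ranked pairs the ranking survives in 38; the 1.0 kcal/mol of a difference compares with 6.3 kcal/mol for a reaction energy on its own: at least double; the counts compare one setting with the other and give no verdict on either level.

Carried over unchanged, this pair's difference would be off by 1.0 kcal/mol, within the 1.6 kcal/mol allowed; the formyl member stays the lower member, at B3LYP-D3(BJ)/def2-SVP and at ωB97M-V/def2-TZVP.

How often such an estimate holds was counted on some computed cases of the class; for further cases it may hold less often.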